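`CC(C)[C@@H:4](C1CCC1)[C:5](=O)[N:6]=[N+:9]=[N-:2]>>CC(C)[C@@H:4](C1CCC1)[N:6]=[C:5]=O.[N:9]#[N:2]`

`COC(=O)[C@H:4](C(C)C)[C:5](=O)[N:6]=[N+:9]=[N-:2]>>COC(=O)[C@H:4](C(C)C)[N:6]=[C:5]=O.[N:9]#[N:2]`

One class holds both reactions shown: taken from left to right as drawn, either one is a Curtius rearrangement.

One group separates the two structures: C4 carries a cyclobutyl ring in the cyclobutyl member and a methoxycarbonyl group in the methoxycarbonyl member. On the left-hand side, each member is a single molecule, an acyl azide: C4 is bonded to the carbonyl carbon C5, and C5 to the azide chain N6, N9, N2. On the right-hand side stand two molecules, an isocyanate and dinitrogen. The isocyanate has C4 bonded to N6, and N6 bonded to C5; dinitrogen is the pair N9 and N2. In both members the right-hand side has the new bond C4-N6, and the bonds C4-C5 and N6-N9 are gone. C5-N6 rises to a double bond, and N9-N2 rises to a triple bond. The changed group stands directly on C4, an atom whose bonds change, on both sides. On the left-hand side the group and C5 are both attached to C4; on the right-hand side the group and N6 are. N9 and N2 lie further off: along the azide chain on the left, in a separate molecule on the right. The carbonyl carbon of the methoxycarbonyl group is a different atom from C5, and none of its bonds changes.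

Which member has the lower, that is the more negative, reaction energy is said only for differences above 1.0 kcal/mol; in the solvent model no structure is relaxed again: reactants and products stand as optimised in the gas phase; a reaction energy is, for both members, the difference between the separate, relaxed molecules of the two sides, left-hand side subtracted from right-hand side; the four reaction energies are electronic energies, computed at B3LYP-D3(BJ)/def2-SVP.

The cyclobutyl member's reaction energy in the gas phase amounts to -45.7 kcal/mol, the methoxycarbonyl member's to -46.9 kcal/mol; the difference comes to 1.2 kcal/mol, and the lower value belongs to the methoxycarbonyl member.

For the reaction energy in a conductor-like polarizable continuum model of toluene the calculation returns -45.5 kcal/mol for the cyclobutyl member and -46.6 kcal/mol for the methoxycarbonyl member; the methoxycarbonyl member's reaction energy is the lower of the two, by 1.1 kcal/mol.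

The methoxycarbonyl member's reaction energy less the cyclobutyl member's equals the energy of an exchange on paper, in which the methoxycarbonyl member's reaction runs forwards and the cyclobutyl member's backwards.

From the gas phase to the conductor-like model of toluene, +0.2 kcal/mol is the shift of the cyclobutyl member's reaction energy and +0.3 kcal/mol that of the methoxycarbonyl member's: the difference goes from -1.2 kcal/mol to -1.1 kcal/mol, a change of 0.1 kcal/mol.

For this class the count runs over 297 pairs, which draw on 203 reactions: a pair's difference changes by a median of 0.2 kcal/mol, against 0.3 kcal/mol for a reaction energy alone, both as sizes; in eight pairs out of ten the change is 0.5 kcal/mol or less; 148 pairs can be ranked in the gas phase, and in the conductor-like model of toluene the ranking is unchanged in 139, reversed in none and lost, as too close, in 9; this pair was itself counted for the class.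

Given a further pair from this class, take the difference in the conductor-like model of toluene to be its value in the gas phase: within 0.5 kcal/mol of that value eight times out of ten; the ranking is kept in 139 of 148 ranked pairs; one reaction energy alone shifts by 0.3 kcal/mol in the median, more than the 0.2 kcal/mol of a difference but short of double; the accuracy of the continuum model is not what these counts test.

This pair: a change of 0.1 kcal/mol in the difference, within the 0.5 kcal/mol that covers eight pairs in ten; the ranking is the same both times: the methoxycarbonyl member lies lower in the gas phase and in the conductor-like model of toluene.

How often such an estimate holds was counted on some computed cases of the class; for further cases it may hold less often.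

B3LYP-D3(BJ)/def2-SVP puts the gas-phase reaction energies too high: on the same geometries ωB97M-V/def2-TZVP gives -54.9 kcal/mol for the cyclobutyl member and -55.9 kcal/mol for the methoxycarbonyl member.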